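In `COC(=O)COC(=O)[N:7]=[S@@:9](C)[CH2:5][CH3:6]>>[CH2:6]=[CH2:5].COC(=O)COC(=O)[NH:7][S:9]C` one bond has to be made, H6-N7, and two have to be broken, H6-C6 and C5-S9. The step drawn here, read from left to right, is a syn elimination of a sulfilimine over five centres, the nitrogen taking the beta hydrogen, giving an alkene and a sulfenamide.

What surrounds the sulfur in the reactant? S9 has three partners: a methyl group, the ethyl group through C5, and N7, joined to it by a double bond. The drawing gives S9 a defined configuration.

What does N7 carry? It bears a carbonyl carbon that also holds an oxygen. This oxygen bears a methylene group, and that methylene group carries a methyl ester.

Where does the migrating hydrogen start? C6 is the methyl carbon of the ethyl group, and H6 is one of its three hydrogens. C5 is the methylene carbon bonded to S9. H6 passes from C6 to N7.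

What do the two carbons become? C6-C5 rises to a double bond, and the two carbons leave as ethene, `C=C`.

What is the other product? It is `COC(=O)COC(=O)[NH:7][S:9]C`. Here a single bond joins N7 to S9, and S9 has two partners, N7 and the methyl group. N7 bears the former H6, S9 and the carbonyl carbon.

One level serves throughout, B3LYP-D3(BJ)/def2-SVP, and the energies are electronic; every structure stays as optimised in the gas phase; a solvent model changes the energy alone; each barrier stands above the reactant at its lowest located minimum.

For this step the calculation gives a barrier of 22.3 kcal/mol in the gas phase and of 27.4 kcal/mol in a conductor-like polarizable continuum model of acetonitrile; that makes a shift of +5.1 kcal/mol.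

Looking at all 95 counted steps of this class, the barrier shifts by a median of +3.5 kcal/mol, in eight of ten steps by +1.3 kcal/mol to +4.6 kcal/mol; this step, itself counted, lies above that span.

If a further step of this class is in question, the barrier in the gas phase plus 3.5 kcal/mol serves as the estimate of the one in the conductor-like model of acetonitrile, the margin being 2.2 kcal/mol (so far does the span reach from its median); such a margin leaves the continuum model's own error aside; at 2.2 kcal/mol the margin is over half of the median's 3.5 kcal/mol: the rule says which way the barrier shifts rather than how far.

Taking this step as the case, 22.3 kcal/mol plus 3.5 kcal/mol is 25.8 kcal/mol; the calculation in the conductor-like model of acetonitrile gives 27.4 kcal/mol, so that 1.6 kcal/mol lies between the two, inside the margin; with nothing added the gap would be 5.1 kcal/mol; the margin goes by the span's longer side, so a step past the end that lies nearer the median may still be inside it. B3LYP-D3(BJ)/def2-SVP puts this step's gas-phase barrier too low: on the same geometries ωB97M-V/def2-TZVP gives 34.4 kcal/mol.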